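`CO/[C:3](=[CH:7]\CCC[CH:8]=[CH2:9])[CH:1]=[CH2:5]`

A: Start with the groups. A methoxy group sits on C3, and C3 also carries C1 and C7. C3 is double-bonded to C7, and C1 is double-bonded to the methylene end C5. A chain of three methylene groups links C7 to C8, and C8 bears the terminal double bond to C9.

B: Write the step out.

A: The step as drawn is `CO/[C:3](=[CH:7]\CCC[CH:8]=[CH2:9])[CH:1]=[CH2:5]>>CO[C:3]1=[CH:1][CH2:5][CH2:9][C@@H:8]2CCC[C@H:7]21`. Two bonds form, C7-C8 and C5-C9. C3-C1 rises to a double bond, while C7-C3, C1-C5 and C8-C9 each drop to a single bond. The drawn product has a five-membered ring fused to a six-membered ring.

A: As drawn, from left to right, this step is an intramolecular Diels-Alder reaction.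

B: Which ring fusion does this path carry?

A: At the saddle point of this path the ring fusion is trans.

B: What would one forecast from the structures alone?

A: The forecaster reasoned that the methoxy group on C3 would push electron density onto C7. It also reasoned that the tether would hold C7 and C8 close. It expected C7-C8 to change before C5-C9, in one stage and with no intermediate. The transition state should be central. The methoxy group and the tether should lower the barrier a little, and reaching the trans fusion should raise it somewhat.

B: Then let us have the calculation. What conventions apply?

A: Two of them. What follows is electronic energy at B3LYP-D3(BJ)/def2-SVP in the gas phase, with each barrier counted from the minimum at the reactant end of the path, wherever nothing else is named. By bond order is meant the Wiberg bond order in the IAO basis, by charge the IAO charge.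

B: Where does the transition state lie?

A: 44% of the stretch of the path in which the bonds change lies before the transition state. Take C7-C8 and C5-C9 there: 44% of the way along the stretch of the path in which the bonds change, the electronic energy at B3LYP-D3(BJ)/def2-SVP in the gas phase lies 19.9 kcal/mol above the minimum at the reactant end of the path; C7-C8 measures 2.23 Å (bond order 0.34), C5-C9 measures 2.30 Å (0.35). The blind forecast that the transition state would be central does not hold: at the transition state the two forming bonds stand, on average, at 35% of their change in bond order; under 40% counts as early and over 60% as late, so it is early; the per cent of the stretch measures something else, the place on the way.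

B: Do C7-C8 and C5-C9 change together or one after the other?

A: The blind forecast that C7-C8 would change before C5-C9 along the path does not hold: along the path C5-C9 and C7-C8 change together. C5-C9 and C7-C8 are about equally far along at the transition state. As for the number of stages, the blind forecast that the path would run in one stage holds: along the path the bonds change in one stage.

B: How high is the climb to that point?

A: The climb comes out as a barrier of 25.2 kcal/mol in electronic energy above the minimum at the reactant end of the path at ωB97M-V/def2-TZVP//B3LYP-D3(BJ)/def2-SVP in the gas phase. Beside it stands a barrier of 19.9 kcal/mol in electronic energy above the minimum at the reactant end of the path at B3LYP-D3(BJ)/def2-SVP in the gas phase. The blind forecast of 25.0 kcal/mol for the barrier in electronic energy above the minimum at the reactant end of the path at B3LYP-D3(BJ)/def2-SVP in the gas phase came out 5.1 kcal/mol too high.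

B: What do C7-C8 and C5-C9 look like past the top?

A: 77% of the way along the stretch of the path in which the bonds change, the electronic energy at B3LYP-D3(BJ)/def2-SVP in the gas phase lies 0.7 kcal/mol below the minimum at the reactant end of the path; C7-C8 measures 1.88 Å (bond order 0.79), C5-C9 measures 1.92 Å (0.84). At 77% of that stretch the path is not yet at its end: the energy there lies 38.9 kcal/mol above the minimum at the product end of the path. The calculation gives a -39.6 kcal/mol reaction energy in electronic energy between the minima at the two ends of the path at B3LYP-D3(BJ)/def2-SVP in the gas phase.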